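`C[Si:7](C)(C)[C@H:1]1[CH:6]=[CH:9][CH:3]=[C:4]1c1ncco1`

Si7-C4 has to form and Si7-C1 has to break in `C[Si:7](C)(C)[C@H:1]1[CH:6]=[CH:9][CH:3]=[C:4]1c1ncco1>>C[Si:7](C)(C)[C@@:4]1(c2ncco2)[CH:1]=[CH:6][CH:9]=[CH:3]1`. Read the left side atom by atom. The five-membered ring is all carbon, a cyclopentadiene. C1 is its one saturated carbon, and it carries the trimethylsilyl group through Si7, plus one hydrogen. Going round from C1, the ring runs through C6, C9, C3 and C4 and returns to C1. C6 and C9 share one double bond, C3 and C4 share the other, and a single bond joins C9 to C3. C4 has no hydrogen. It carries the oxazole ring, attached through the oxazole carbon that stands between nitrogen and oxygen.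

Now the right side. Si7 stands on C4, the ring neighbour of C1, so the silyl group has passed to the adjacent carbon. C4 holds both the silyl group and the oxazole ring, and it is now the saturated ring carbon. C1 keeps its hydrogen and has lost its silicon. The double bonds in the ring change places in the same step. C1-C6 rises to a double bond and C3-C9 rises to a double bond. C4-C3 drops to a single bond and C9-C6 drops to a single bond. The ring neighbours of C4, C1 and C3, are now both doubly bonded carbons with one hydrogen each. The three methyl groups stay on silicon, and the oxazole ring is drawn the same on both sides. The product is again a cyclopentadiene, and it is an isomer of the starting material, with no atom entering or leaving.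

No structure was relaxed in a solvent: each number there rests on single points at the gas-phase geometries and is set against the gas phase; energies are electronic, at B3LYP-D3(BJ)/def2-SVP, the barrier counted from the minimum at the reactant end of the path; 0.5 kcal/mol or less counts as about the same. For the silicon to pass from C1 to C4, the calculation finds a barrier of 16.8 kcal/mol in the gas phase. With the conductor-like model, acetonitrile lowers the barrier by 0.4 kcal/mol; toluene lowers it by 0.2 kcal/mol: both count as about the same as in the gas phase. With SMD, acetonitrile lowers the barrier by 0.4 kcal/mol; toluene leaves it unchanged to the tenth of a kcal/mol: both count as about the same as in the gas phase. For each solvent the two continuum models, the conductor-like one and SMD, give barriers within 0.5 kcal/mol of each other. Charges are IAO charges. As drawn, the labelled atoms are the silicon Si7 and the ring carbons C1, C6, C9, C3 and C4; Si7-C4 forms, Si7-C1 breaks, C1-C6 and C3-C9 rise to double bonds, and C4-C3 and C9-C6 drop to single bonds. Signs aside, the labelled atoms bear about as much charge at the transition state as at the reactant end of the path. Of every 100 steps computed alike whose labelled atoms bear about as much charge, signs aside, at the transition state, acetonitrile in the conductor-like model lowers the barrier in 46, leaves it about the same in 36 and raises it in 18: this step is one of the 36 with about the same barrier; in SMD acetonitrile leaves this step's barrier about the same.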